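The problem as set: take the step `C=[C:9]=[C:7](C)[CH:8](C)[C:6](C)=O>>C=[C:9]([C:6](C)=O)/[C:7](C)=[CH:8]\C`, in which the reactant `C=C=C(C)C(C)C(C)=O` gives the one product `C=C(C(C)=O)/C(C)=C\C`. How high is the barrier, and what is the reaction energy? On the convention of the answer: energies are given in electronic energy at B3LYP-D3/TZVP in the gas phase, unless something else is named, and a barrier is counted from the reactant as the data set optimised it on its own. The energies are the RGD1 data set's own, at B3LYP-D3/TZVP; the set assigned the saddle point to this reaction with a trained classifier and reports no path followed from it at a DFT level; bond orders and charges are ours, at B3LYP-D3(BJ)/def2-SVP on the data set's geometries. The data set lists this step in the opposite direction: the side told here as the reactant is the one that it lists as the product, and the barrier told here is counted from the data set's own energies of the saddle point and of that side.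

What has to be known at the outset of any solution? Which bonds change, and that can be read off the drawn structures. In the reactant the acetyl carbon C6 is bonded to C8, a carbon that also bears a methyl group and a hydrogen. C8 is bonded to C7, which carries a methyl group and is one carbon of the allene. C9 is the middle carbon of the allene, held by double bonds to C7 and to a methylene end. In the product the acetyl group sits on C9. So C6-C8 breaks and C6-C9 forms. Between the same two drawings C9-C7 drops to a single bond and C7-C8 rises to a double bond. The product is a diene whose C9 bears the ketone.

What kind of transition state goes with that list? The four reacting atoms C6, C8, C7 and C9 form a ring of four atoms, with C6 placed between its old partner and its new one.

What would one say about the barrier from the structures alone? The forecaster reasoned that a shift of a carbon group through a four-membered arrangement should be costly, and that the orbital match would be poor. It thought that the carbonyl group could lend some help to the migrating carbon. It also expected a push from the product side, where ketone and diene would be conjugated. The calculation gives a barrier of 60.7 kcal/mol in electronic energy at B3LYP-D3/TZVP in the gas phase (above the reactant as the data set optimised it on its own). On the height of the barrier: the blind forecast of 37.0 kcal/mol for the barrier in electronic energy at B3LYP-D3/TZVP in the gas phase (above the reactant as the data set optimised it on its own) lies 23.7 kcal/mol under the calculated value.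

Is there the energetic push that the drawings hint at? The calculation gives a -10.6 kcal/mol reaction energy in electronic energy at B3LYP-D3/TZVP in the gas phase (between the molecules of the two sides, each as the data set optimised it on its own). For the back reaction it gives a reverse barrier in electronic energy at B3LYP-D3/TZVP in the gas phase (above the product as the data set optimised it on its own) that comes to 71.3 kcal/mol.

How long are the two partial bonds to C6 at the saddle point? The forecaster argued that the four-membered geometry should force both to be stretched and roughly alike. It expected the forming bond to be somewhat the longer of the two, since the allene carbon would be approached before its bonding is developed. The saddle point shows lengths of 2.05 Å for C6-C8 and 1.99 Å for C6-C9 at the transition state. The guess that the forming bond would be the longer of the two did not hold. On the breaking bond: the forecast of 2.12 Å for C6-C8 is 0.07 Å longer than the calculated value and counts as a hit. On the forming bond: the forecast of 2.18 Å for C6-C9 is 0.19 Å longer than the calculated value.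

How much bonding is left in each contact? A definition is needed here: bond orders are Wiberg bond orders in the IAO basis and charges are IAO charges, at B3LYP-D3(BJ)/def2-SVP on the data set's geometries. The calculation finds C6-C8 with a bond order of 0.42 at the transition state and C6-C9 with a bond order of 0.41. On each bond's share of its change: C6-C8 stands at 56% of its change in bond order, and C6-C9 stands at 42% of its change in bond order. On the two as a pair: on average the two forming and breaking bonds stand at 49% of their change in bond order, and the transition state is central.

What of the two bonds of the carbon frame over which the acetyl group is handed? The same picture has C9-C7 with a bond order of 1.27 at the transition state and C7-C8 with a bond order of 1.23.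

Does charge build up on the migrating carbon or on its partners? The calculation puts 0.37 e on C6, -0.07 e on C9 and -0.20 e on C8.

Answer: a barrier of 60.7 kcal/mol in electronic energy at B3LYP-D3/TZVP in the gas phase (above the reactant as the data set optimised it on its own); a reaction energy of -10.6 kcal/mol in electronic energy at B3LYP-D3/TZVP in the gas phase (between the molecules of the two sides, each as the data set optimised it on its own).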